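Question: for the addition of `C=C` to `C=CC1=CCCC1`, what does "the barrier" mean, and which numbers can carry that name for one and the same saddle point?

Start with the structures as drawn, `C1C[C:4]([CH:6]=[CH2:5])=[CH:7]C1.[CH2:9]=[CH2:8]>>C1C[C:4]2=[CH:6][CH2:5][CH2:9][CH2:8][C@H:7]2C1`. In `C1C[C:4]([CH:6]=[CH2:5])=[CH:7]C1` the ring carbon C4 bears a vinyl group made of C6 and the methylene end C5. C4 is also doubly bonded to C7, and both C4 and C7 are members of a five-membered carbocycle whose remaining three atoms are methylene groups. The other molecule, `[CH2:9]=[CH2:8]`, consists of two methylene carbons and carries no substituent at all. Two bonds form, C5-C9 and C7-C8. C5-C6, C4-C7 and C9-C8 each drop to a single bond, while C6-C4 rises to a double bond. The reacting atoms form a ring of six atoms at the transition state. In the product `[CH:6]1=[C:4]2CCC[C@@H:7]2[CH2:8][CH2:9][CH2:5]1` the ring closed in this way shares C4 and C7 with the carbocycle that was there from the start.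

How high is the climb, and how does the number depend on the kind of energy and on the starting point of the count? A convention comes first: the level is ωB97M-V/def2-TZVP//B3LYP-D3(BJ)/def2-SVP in the gas phase and the energies are given in electronic energy, unless something else is named; a barrier is counted from the separated molecules.

In that convention the calculation finds a barrier of 21.8 kcal/mol in electronic energy above the separated molecules at ωB97M-V/def2-TZVP//B3LYP-D3(BJ)/def2-SVP in the gas phase. Next comes the vibrational ground state, which leads to a barrier of 24.0 kcal/mol in electronic energy with zero-point energy above the separated molecules at ωB97M-V/def2-TZVP//B3LYP-D3(BJ)/def2-SVP in the gas phase. With thermal terms the same saddle point shows a barrier of 22.7 kcal/mol in enthalpy above the separated molecules at ωB97M-V/def2-TZVP//B3LYP-D3(BJ)/def2-SVP in the gas phase.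

The free energy of activation is the difference in free energy between the transition state and the chosen starting point, and it is the quantity that enters the rate constant in transition state theory. For this step the harmonic treatment yields a barrier of 35.6 kcal/mol in free energy (harmonic, 1 atm) above the separated molecules at ωB97M-V/def2-TZVP//B3LYP-D3(BJ)/def2-SVP in the gas phase. Treating the low modes differently leaves a barrier of 35.6 kcal/mol in free energy (low modes after Grimme, 1 atm) above the separated molecules at ωB97M-V/def2-TZVP//B3LYP-D3(BJ)/def2-SVP in the gas phase. A change of the standard state brings a barrier of 33.7 kcal/mol in free energy (low modes after Grimme, 1 M) above the separated molecules at ωB97M-V/def2-TZVP//B3LYP-D3(BJ)/def2-SVP in the gas phase.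

From where is the count taken? The two partners can meet in a complex ahead of the saddle point, and that complex is a starting point of its own. Counted from there, the computed value is a barrier of 20.7 kcal/mol in electronic energy above the complex of the two partners at ωB97M-V/def2-TZVP//B3LYP-D3(BJ)/def2-SVP in the gas phase. For the free energy the same zero leads to a barrier of 25.5 kcal/mol in free energy (low modes after Grimme, 1 atm) above the complex of the two partners at ωB97M-V/def2-TZVP//B3LYP-D3(BJ)/def2-SVP in the gas phase. How far apart do the two zeros lie at the level of the geometry? There, the barrier in electronic energy at B3LYP-D3(BJ)/def2-SVP in the gas phase counted from the complex of the two partners and that counted from the separated molecules lie 0.4 kcal/mol apart, which counts as about the same. The depth of the complex is no sharp number here: in a double-zeta basis close partners borrow each other's basis functions, and that lowers both the complex and the transition state by a few kcal/mol against the separated molecules.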